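On seeing `C[CH:5]([C:6]#[C:4]O)[OH:2]>>[H]/[O+]=[C-:4]\[CH:6]=[C:5](\C)[OH:2]`, the forecaster thought of a shift of one hydrogen between neighbouring carbons.

What does the drawing itself say? In the reactant H5 sits on C5, a carbon that also carries the methyl group and the hydroxyl group of O2. C5 is joined to C6, and C6 is joined by a triple bond to C4, which bears a second hydroxyl group. In the product the former H5 sits on C6, so the C5-H5 bond breaks and the C6-H5 bond forms. C5-C6 rises to a double bond, as does the bond between C4 and its oxygen, and C4-C6 drops to a single bond. C4 is drawn with a formal negative charge and its oxygen with a formal positive charge. Three of the named atoms, C5, C6 and H5, form a ring at the transition state, and a bond that changes lies outside it.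

How costly should this move be? The forecaster reasoned that C6 would have to bend strongly to receive the hydrogen. It reasoned that the carbon-hydrogen bond to be broken was a strong one. The product was expected to lie far uphill, with a carbene-like carbon at C4. The hydroxyl group on C4 should feed its lone pair into the empty orbital of that centre. The hydroxyl group on C5 should likewise help by making the new double bond an enol. Even so the step was expected to remain strongly endothermic. The forecaster expected a barrier in the range of unassisted shifts that create such a centre, somewhat reduced by the two hydroxyl groups.

What should the saddle point look like? The forecaster concluded that a step so far uphill should have a late transition state. The C5-H5 bond should be stretched well past its normal length, and the C6-H5 bond should be close to formed. The breaking bond was expected to stand longer than the forming one.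

How high is the climb, then? The level is ωB97M-V/def2-TZVP//B3LYP-D3(BJ)/def2-SVP in the gas phase and the energies are given in electronic energy, unless something else is named; a barrier is counted from the minimum at the reactant end of the path. On the geometries optimised at B3LYP-D3(BJ)/def2-SVP, the saddle point's and those of the minima on both sides, the barrier in electronic energy above the minimum at the reactant end of the path in the gas phase comes to 54.5 kcal/mol at B3LYP-D3(BJ)/def2-SVP, 61.0 kcal/mol at M06-2X/def2-TZVP and 58.1 kcal/mol at ωB97M-V/def2-TZVP. The blind forecast of 66.0 kcal/mol for the barrier in electronic energy above the minimum at the reactant end of the path at ωB97M-V/def2-TZVP//B3LYP-D3(BJ)/def2-SVP in the gas phase was 7.9 kcal/mol too high.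

And how do the two ends of the path compare? The calculation puts a reaction energy in electronic energy between the minima at the two ends of the path at ωB97M-V/def2-TZVP//B3LYP-D3(BJ)/def2-SVP in the gas phase that comes to -2.7 kcal/mol on this step. The blind forecast that the step would be strongly endothermic does not hold at this level.

Which motion carries the hydrogen across? The saddle point has a single imaginary frequency of 1176i cm-1. C6-H5 makes up 45% of the stretching of the two forming and breaking bonds in the imaginary mode, and C5-H5 makes up 55% of the stretching of the two forming and breaking bonds in the imaginary mode. Along the path the bonds change in one stage.

What are the two distances around the moving hydrogen? The optimised saddle point has a C6-H5 distance of 1.31 Å at the transition state, and the path ends with a C6-H5 distance of 1.10 Å at the product end of the path. The blind forecast of 1.24 Å for C6-H5 at the transition state was 0.07 Å too short, which counts as a hit.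

The bond that breaks starts from a C5-H5 distance of 1.11 Å at the reactant end of the path and stands at a C5-H5 distance of 1.46 Å at the transition state. The forecast of 1.42 Å for C5-H5 was 0.04 Å too short, which counts as a hit.

Now the three atoms of the ring. Bond orders are Wiberg bond orders in the IAO basis and charges are IAO charges, at B3LYP-D3(BJ)/def2-SVP. On the receiving carbon the calculation has C6 with a charge of -0.17 e at the reactant end of the path, and beside it stands C6 with a charge of -0.29 e at the transition state. The carbon that gives up the hydrogen appears as C5 with a charge of 0.11 e at the reactant end of the path and as C5 with a charge of 0.26 e at the transition state. The moving atom itself appears as H5 with a charge of 0.12 e at the reactant end of the path and as H5 with a charge of 0.15 e at the transition state.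

How far have the bonds come at the saddle point? Around the hydrogen the optimised structure has a C6-H5 bond order of 0.44 beside a C5-H5 bond order of 0.40. Along the heavy atoms it has a C4-C6 bond order of 1.97, a C5-C6 bond order of 1.20 and a C5-O2 bond order of 1.11. C6-H5 has made 47% of its change in bond order, and C5-H5 has made 56% of its change in bond order. On average the two forming and breaking bonds stand at 52% of their change in bond order. The blind forecast that the transition state would be late does not hold: this is a central transition state.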